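Start with the groups on the left side of `CC(=O)OC[n:6]1[n:1][c:7](-c2ccccc2)[o:2][c:3]1=O>>CC(=O)OC[N-:6][N+:1]#[C:7]c1ccccc1.O=[C:3]=[O:2]`. N6 carries the acetoxymethyl group, joined through its methylene carbon. C7 carries the phenyl ring directly. C3 carries an exocyclic carbonyl oxygen, and its other two neighbours are N6 and O2. The ring is five-membered and runs N6, N1, C7, O2, C3, closing back on N6. N1 carries no substituent; it is a ring nitrogen between N6 and C7. O2 is the ring oxygen, bonded to C7 on one side and to C3 on the other.

Now the right side. Carbon dioxide stands there, and its atoms can be traced: its carbon is C3, one oxygen is the old carbonyl oxygen, and the other is O2. So the departing unit is cut out of the ring at two places. C7-O2 breaks on one side of it and N6-C3 breaks on the other. Two bonds break and none forms. C3-O2 rises to a double bond, which gives carbon dioxide its two carbon-oxygen double bonds.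

What stays behind is an open chain of three atoms, N6, N1 and C7, with the acetoxymethyl group on one end and the phenyl ring on the other. In that chain N6 bears a formal negative charge and N1 a formal positive charge, so the fragment is neutral overall. C7-N1 rises to a triple bond. The ester of the acetoxymethyl group and the phenyl ring keep all their bonds as drawn. One neutral ring goes in and two neutral molecules come out.

How high is the barrier to this ring opening?

Each number in a solvent rests on single points at the gas-phase geometries, in electronic energy at B3LYP-D3(BJ)/def2-SVP, and is set against the gas phase; the barrier is counted from the minimum at the reactant end of the path; up to 0.5 kcal/mol counts as about the same. For this ring opening the calculation gives a barrier of 51.3 kcal/mol in the gas phase. For acetonitrile, the conductor-like model lowers the barrier by 3.5 kcal/mol; SMD lowers it by 2.9 kcal/mol. For toluene, the conductor-like model lowers the barrier by 1.9 kcal/mol; SMD lowers it by 1.7 kcal/mol. In the conductor-like model the barrier comes out 1.6 kcal/mol lower in acetonitrile than in toluene. The charges are IAO charges. The labelled atoms are N6, N1, C7, O2 and C3, the ring atoms of the reactant as drawn; at them C7-O2 and N6-C3 break, C3-O2 rises to a double bond and C7-N1 rises to a triple bond. The labelled atoms bear 0.11 e more charge, whatever its sign, at the transition state than at the reactant end of the path. Of every 100 steps computed alike whose labelled atoms bear over 0.10 e more charge, signs aside, at the transition state, acetonitrile in the conductor-like model lowers the barrier in 62, leaves it about the same in 21 and raises it in 17: this step is one of the 62 with the lower barrier; in SMD acetonitrile lowers this step's barrier.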